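`COB(OC)[C:4]1=[CH:11][C@H:5]2[O:6][C:2](=O)[C@:8]1(C(F)(F)F)[CH:9]=[CH:3]2>>O=[C:2]=[O:6].COB(OC)[c:4]1[c:8](C(F)(F)F)[cH:9][cH:3][cH:5][cH:11]1`

`O=[C:2]1[O:6][C@@H:5]2[CH:3]=[CH:9][C@@:8]1(C(F)(F)F)[C:4](C(F)(F)F)=[CH:11]2>>O=[C:2]=[O:6].FC(F)(F)[c:8]1[cH:9][cH:3][cH:5][cH:11][c:4]1C(F)(F)F`

The two reactions drawn here belong to one class: read from left to right, each is a retro-Diels-Alder loss of carbon dioxide from the bicyclic adduct of a 2-pyrone and an alkyne.

One group separates the two drawings: the one on C4. In the dimethoxyboryl member, C4 carries a boron atom with two methoxy groups; in the trifluoromethyl member, it carries a trifluoromethyl group. Everything else in the two reactants is drawn alike, except that their frameworks are drawn as mirror images, which makes no difference to the barriers. Each reactant is a bicycle built on a six-membered carbon ring, which runs C4, C8, C9, C3, C5, C11. That ring has two carbon-carbon double bonds, one between C4 and C11 and one between C9 and C3. C8 and C5 are the bridgeheads, and a two-atom lactone bridge spans them: C2, the carbonyl carbon, sits on C8, and O6 sits on C5. C8 also carries a trifluoromethyl group in both members.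

The bond changes are the same in both reactions. C8-C2 breaks and C5-O6 breaks, and no bond forms between atoms that were apart. O6-C2 rises to a double bond, so the bridge leaves as carbon dioxide, and the six ring carbons remain as a benzene ring. The varied group sits next to a reacting atom: C4 itself breaks no bond, and it is bonded directly to C8, which gives up C2. Besides carbon dioxide, the dimethoxyboryl member gives a benzene with the dimethoxyboryl group on C4 and a trifluoromethyl group on the neighbouring C8. The trifluoromethyl member gives a benzene with trifluoromethyl groups on both C4 and C8.

For either member a barrier is the height above the reactant at its lowest located minimum; which barrier is the lower is said only for gaps over 1.0 kcal/mol; the energies in both media rest on the geometries optimised in the gas phase; every barrier below is an electronic energy at B3LYP-D3(BJ)/def2-SVP.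

For the dimethoxyboryl member the barrier in the gas phase is 13.7 kcal/mol, for the trifluoromethyl member it is 15.0 kcal/mol; the gap is 1.3 kcal/mol, and the lower barrier is the dimethoxyboryl member's.

The dimethoxyboryl member comes to a barrier of 13.3 kcal/mol in a conductor-like polarizable continuum model of toluene, the trifluoromethyl member to one of 14.7 kcal/mol; the gap is 1.4 kcal/mol, and the lower barrier is the dimethoxyboryl member's.

The change from the gas phase to the conductor-like model of toluene moves the dimethoxyboryl member's barrier by -0.4 kcal/mol and the trifluoromethyl member's by -0.3 kcal/mol; the trifluoromethyl member's barrier less the dimethoxyboryl member's makes a gap of +1.3 kcal/mol before the change and of +1.4 kcal/mol after, a move of 0.1 kcal/mol.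

Across 329 counted pairs of 247 reactions in this class, the same change of medium moves a barrier by 0.5 kcal/mol in the median and a pair's gap by 0.2 kcal/mol, sizes without sign; eight of ten gaps move by 0.4 kcal/mol or less; where the gap is called in the gas phase, in 129 pairs, the order holds in the conductor-like model of toluene in 115, turns in none and is too close to call in 14; this pair is among those counted.

When a further pair of the class is taken up, the gap in the conductor-like model of toluene is usually found within 0.4 kcal/mol of the gap in the gas phase; the barriers themselves move at least twice as far: 0.5 kcal/mol in the median against 0.2 kcal/mol; none of these numbers says how accurate the continuum model is.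

The gap of this pair moves by 0.1 kcal/mol, which lies within the 0.4 kcal/mol that covers eight cases of ten; and the order stands: the lower barrier is the dimethoxyboryl member's in the gas phase and in the conductor-like model of toluene.

How often such an estimate holds was counted on some computed cases of the class; for further cases it may hold less often.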